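Before any number, what do the structures themselves show? The step as drawn is `COC(=O)[C:11]1=[C:8](C=O)[C@@H:6]2[CH:9]=[CH:4][C@H:3]1[CH2:2][CH2:10]2>>COC(=O)[c:11]1[c:8](C=O)[cH:6][cH:9][cH:4][cH:3]1.[CH2:2]=[CH2:10]`. The reactant has two bridgehead carbons, C6 and C3. C6 is bonded to C8, C3 is bonded to C11, and C8 and C11 share a double bond. The formyl group sits on C8 and the ester group on C11, so each bridgehead has one of these groups on its neighbour. C9 and C4 share the other double bond, and the remaining bridge consists of two methylene carbons, C2 and C10. C6-C10 and C3-C2 break, and C2-C10 rises to a double bond. As drawn, from left to right, this step is a retro-Diels-Alder loss of an alkene from a bicyclooctadiene to an arene.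

What has to be known next? How high is the barrier, and which of its possible numbers is meant? One saddle point can be quoted in several ways, so the terms must be fixed at the start. For what comes next, energies are given in electronic energy at ωB97M-V/def2-TZVP//B3LYP-D3(BJ)/def2-SVP in the gas phase, unless something else is named, and a barrier is counted from the reactant at its lowest located minimum. On that footing the calculation finds a barrier in electronic energy above the reactant at its lowest located minimum at ωB97M-V/def2-TZVP//B3LYP-D3(BJ)/def2-SVP in the gas phase that comes to 35.6 kcal/mol.

What becomes of this number once zero-point energy enters? With that term the step has a barrier in electronic energy with zero-point energy above the reactant at its lowest located minimum at ωB97M-V/def2-TZVP//B3LYP-D3(BJ)/def2-SVP in the gas phase that comes to 32.8 kcal/mol. Going from electronic energy to electronic energy with zero-point energy at B3LYP-D3(BJ)/def2-SVP in the gas phase lowers the barrier, counted from the reactant at its lowest located minimum, by 2.8 kcal/mol.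

The enthalpy of activation is the enthalpy of the transition state minus that of the reactant. For this step the calculation puts it as a barrier in enthalpy above the reactant at its lowest located minimum at ωB97M-V/def2-TZVP//B3LYP-D3(BJ)/def2-SVP in the gas phase that comes to 33.1 kcal/mol. Going from electronic energy to enthalpy at B3LYP-D3(BJ)/def2-SVP in the gas phase lowers the barrier, counted from the reactant at its lowest located minimum, by 2.5 kcal/mol.

Free energy comes next, and two settings need checking: the treatment of low modes and the standard state. In its harmonic form the step carries a barrier in free energy (harmonic, 1 atm) above the reactant at its lowest located minimum at ωB97M-V/def2-TZVP//B3LYP-D3(BJ)/def2-SVP in the gas phase that comes to 32.6 kcal/mol. Going from electronic energy to free energy (harmonic, 1 atm) at B3LYP-D3(BJ)/def2-SVP in the gas phase lowers the barrier, counted from the reactant at its lowest located minimum, by 3.0 kcal/mol. With low modes treated after Grimme, the step has a barrier in free energy (low modes after Grimme, 1 atm) above the reactant at its lowest located minimum at ωB97M-V/def2-TZVP//B3LYP-D3(BJ)/def2-SVP in the gas phase that comes to 32.5 kcal/mol. Going from electronic energy to free energy (low modes after Grimme, 1 atm) at B3LYP-D3(BJ)/def2-SVP in the gas phase lowers the barrier, counted from the reactant at its lowest located minimum, by 3.1 kcal/mol.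

What does the standard state do? The harmonic treatment gives a barrier in free energy (harmonic, 1 M) above the reactant at its lowest located minimum at ωB97M-V/def2-TZVP//B3LYP-D3(BJ)/def2-SVP in the gas phase that comes to 32.6 kcal/mol. Going from electronic energy to free energy (harmonic, 1 M) at B3LYP-D3(BJ)/def2-SVP in the gas phase lowers the barrier, counted from the reactant at its lowest located minimum, by 3.0 kcal/mol. The Grimme treatment gives a barrier in free energy (low modes after Grimme, 1 M) above the reactant at its lowest located minimum at ωB97M-V/def2-TZVP//B3LYP-D3(BJ)/def2-SVP in the gas phase that comes to 32.5 kcal/mol. Going from electronic energy to free energy (low modes after Grimme, 1 M) at B3LYP-D3(BJ)/def2-SVP in the gas phase lowers the barrier, counted from the reactant at its lowest located minimum, by 3.1 kcal/mol.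

One question remains: from where is all this counted? Each barrier so far starts at the reactant at its lowest located minimum. The minimum at the reactant end of the path is a starting point of its own, and from it the calculation reports a barrier in electronic energy above the minimum at the reactant end of the path at ωB97M-V/def2-TZVP//B3LYP-D3(BJ)/def2-SVP in the gas phase that comes to 35.5 kcal/mol.

Where does the step lead? The step has a 3.1 kcal/mol reaction energy in electronic energy between the minima at the two ends of the path at ωB97M-V/def2-TZVP//B3LYP-D3(BJ)/def2-SVP in the gas phase. It also shows a -1.0 kcal/mol reaction energy in electronic energy between the minima at the two ends of the path at B3LYP-D3(BJ)/def2-SVP in the gas phase.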